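As drawn in `CS[C:6](=[S:5])[O:7][CH2:4][CH2:9]c1ncco1>>CS[C:6]([SH:5])=[O:7].c1coc([CH:9]=[CH2:4])n1`, C9 carries an oxazole ring, bonded through the ring carbon that stands between the ring nitrogen and the ring oxygen, and C4 carries O7. C4 and C9 are methylene carbons joined to each other, and H9 is one of the two hydrogens on C9. O7 is bonded to C6, which also bears the methylthio group and the doubly bonded sulfur S5.

As drawn, from left to right, this step is a Chugaev elimination.

What stands on each side? The left side is one molecule, `CS[C:6](=[S:5])[O:7][CH2:4][CH2:9]c1ncco1`: a two-carbon chain between the oxazole ring and the oxygen on the thiocarbonyl carbon. The right side holds two molecules. One is `CS[C:6](=[O:7])[SH:5]`, where C6 bears the methylthio group, the doubly bonded O7 and S5, and S5 carries the former H9. The other is `[CH2:4]=[CH:9]c1ncco1`, the oxazole ring with a vinyl group made of C9 and C4.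

Which bonds are new, and which are gone? H9 passes from C9 to S5: H9-S5 forms and H9-C9 breaks. C4-O7 breaks as well. C9-C4 rises to a double bond, O7-C6 rises to a double bond, and C6-S5 drops to a single bond.

Each reaction energy is taken between the separate, relaxed molecules of the two sides; the comparison is of electronic energies in the gas phase; the geometries come from B3LYP-D3(BJ)/def2-SVP and stay the same at both levels.

The reaction energy of this step is 12.8 kcal/mol at B3LYP-D3(BJ)/def2-SVP, 11.0 kcal/mol at ωB97M-V/def2-TZVP: a shift of -1.8 kcal/mol.

Among the 148 steps counted for this class, shifts run from -3.2 kcal/mol to -0.7 kcal/mol in eight cases of ten, with a median of -2.2 kcal/mol; this step is among those counted and lies inside that span.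

With a further step of this class in hand, its reaction energy at B3LYP-D3(BJ)/def2-SVP less 2.2 kcal/mol stands for the one at ωB97M-V/def2-TZVP, usually to within 1.5 kcal/mol (how far the span above reaches from its median); the margin tells how well the one level can stand in for the other in this class, not how accurate either is.

For this step the rule yields 12.8 kcal/mol less 2.2 kcal/mol, that is 10.6 kcal/mol; the calculation at ωB97M-V/def2-TZVP has 11.0 kcal/mol, a gap of 0.4 kcal/mol, inside the margin.

How often such an estimate holds was counted on some computed cases of the class; for further cases it may hold less often.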